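`C[O:9][C:7](N)(N)[CH2:2][CH:5](C)C`

What happens in this step, how high is its barrier, and what margin do I keep on a further step of the same class?

Start with the ring of four reacting atoms at the saddle point, C7, O9, C2 and C5, in the reaction `C[O:9][C:7](N)(N)[CH2:2][CH:5](C)C>>C[O:9][CH2:2][C:7](N)(N)[CH:5](C)C`. The class of this step gathers steps that start from one molecule, drawn from two public data sets and recomputed at one level, in each of which, as here, a carbon-carbon bond forms, a carbon-oxygen bond forms, a carbon-carbon bond breaks and a carbon-oxygen bond breaks. Of a structure only the changing bonds, and which of them have an atom in common, decide on membership; 10 non-hydrogen atoms is the largest member's size.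

Now take the reactant `C[O:9][C:7](N)(N)[CH2:2][CH:5](C)C` atom by atom. C7 is a saturated carbon with four neighbours: two amino nitrogens, the oxygen O9 and the methylene carbon C2. O9 links C7 to a methyl group, so C7 bears a methoxy group. C2 carries two hydrogens and stands between C7 and C5. C5 carries one hydrogen and two methyl groups, and with them forms an isopropyl group. Every atom is neutral as drawn, and every bond is single.

Four bonds change, two breaking and two forming. C7-O9 breaks, and C5-C2 breaks. C7-C5 forms, and C2-O9 forms. The product `C[O:9][CH2:2][C:7](N)(N)[CH:5](C)C` is an isomer of the reactant in which the isopropyl group stands on C7, beside the two amino groups, and the methoxy group stands on C2.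

One level throughout, B3LYP-D3(BJ)/def2-SVP, geometries and harmonic frequencies included; 298.15 K, an ideal gas at 1 atm; in this class one molecule passes through the saddle point; each barrier is taken from the minimum at the reactant end of the path. A free energy of activation holds more than the electronic barrier: the changes in zero-point energy and thermal enthalpy, and the entropy change times minus the temperature. The electronic barrier of this step, 84.0 kcal/mol, becomes 77.8 kcal/mol in free energy: the correction amounts to -6.2 kcal/mol. 92 steps counted for the class: a median correction of -4.9 kcal/mol, four in five between -6.5 kcal/mol and -2.4 kcal/mol; this step's correction lies inside that range. The rule to carry over: electronic barrier less 4.9 kcal/mol gives the barrier in free energy, within 2.5 kcal/mol for at least four in five counted steps. For this step the median correction gives 79.1 kcal/mol, the computed barrier 77.8 kcal/mol: a gap of 1.3 kcal/mol, inside the margin.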